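`CC(=O)[N-:2]/[N+:3](C)=[N:8]/C.C[CH:5]=[CH2:1]>>CC(=O)[N:2]1[N:3](C)[N:8](C)[C@H:5](C)[CH2:1]1`

`CC(=O)[N-:2]/[N+:3](C)=[N:8]/C.COC(=O)[CH:5]=[CH2:1]>>COC(=O)[C@@H:5]1[N:8](C)[N:3](C)[N:2](C(C)=O)[CH2:1]1`

The two reactions drawn here belong to one class: read from left to right, each is a 1,3-dipolar cycloaddition of an azimine to an alkene.

The single change between the two structures is the group on C5: the methyl member carries a methyl group there, and the methoxycarbonyl member carries a methoxycarbonyl group, an ester joined to C5 through its carbonyl carbon. The alkene is propene in the methyl member and methyl acrylate in the methoxycarbonyl member. C5 gains a bond in the reaction, so the changed group stands directly on a reacting atom. The other alkene carbon, C1, is a plain methylene end in both. The azimine is the same in both members: a chain of three nitrogens. N2 has the formal negative charge and an acetyl group, N3 has the formal positive charge and a methyl group, and N8 is double-bonded to N3 and has a methyl group. In both members, N8-C5 forms and N2-C1 forms. N8-N3 drops to a single bond, and C5-C1 drops to a single bond. Each product is a saturated five-membered ring of three nitrogens and two carbons. The ring runs N2, N3, N8, C5, C1 and back to N2, with the acetyl group on N2 and the changed group on C5.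

A barrier means, for both members, the height above the separated molecules; no lower barrier is named where the two lie within 1.0 kcal/mol; both levels use one set of geometries, optimised at B3LYP-D3(BJ)/def2-SVP; the kind of energy and the medium stay the same throughout: electronic energy, in the gas phase. The members are compared by their endo transition states, and the exo ones are left out.

The methyl member's barrier stands at 15.3 kcal/mol and the methoxycarbonyl member's at 3.9 kcal/mol at M06-2X/def2-TZVP: the two lie 11.4 kcal/mol apart, and the methoxycarbonyl member has the lower barrier.

The barriers at ωB97M-V/def2-TZVP are 15.3 kcal/mol for the methyl member and 4.0 kcal/mol for the methoxycarbonyl member: the two lie 11.3 kcal/mol apart, and the methoxycarbonyl member has the lower barrier.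

The methyl member's barrier moves by 0.0 kcal/mol from M06-2X/def2-TZVP to ωB97M-V/def2-TZVP, the methoxycarbonyl member's by +0.1 kcal/mol; taken as the methoxycarbonyl member's barrier less the methyl member's, the gap is -11.4 kcal/mol at M06-2X/def2-TZVP and -11.3 kcal/mol at ωB97M-V/def2-TZVP, a move of 0.1 kcal/mol.

Among 210 counted pairs that 168 reactions of the class form, by size, the median move is 0.5 kcal/mol for a barrier and 0.2 kcal/mol for a gap, and eight gaps of ten move by 0.5 kcal/mol or less; taken over the 139 pairs whose gap is called at M06-2X/def2-TZVP: the same order at ωB97M-V/def2-TZVP in 128, the other order in none, too close to call in 11; the class's count takes in this pair too.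

When a further pair of the class is taken up, the gap at ωB97M-V/def2-TZVP is estimated as the gap at M06-2X/def2-TZVP, plus or minus 0.5 kcal/mol in eight cases of ten; the barriers themselves move at least twice as far: 0.5 kcal/mol in the median against 0.2 kcal/mol; the 0.5 kcal/mol comes from the spread of the gaps' moves and says nothing of the error of either level.

With 0.1 kcal/mol, the move of this pair's gap lies within the allowance of 0.5 kcal/mol; the pair's order holds: the methoxycarbonyl member has the lower barrier at M06-2X/def2-TZVP and at ωB97M-V/def2-TZVP.

How often such an estimate holds was counted on some computed cases of the class; for further cases it may hold less often.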